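Look at the two molecules as drawn before you think about any energy. The small partner `[CH:1]#[N+:3][CH2-:5]` is a chain of three heavy atoms: C1 carries one hydrogen, N3 in the middle has the formal positive charge, and C5 is a methylene end with the formal negative charge. The other partner `C[C:7](C)=[CH:8]C#N` is an alkene. What sits on its two carbons? C7 bears two methyl groups, and C8 bears one hydrogen and the cyano group.

Which bonds must change to reach `C[C:7]1(C)[CH:1]=[N:3][CH2:5][C@@H:8]1C#N`? C1-C7 forms and C5-C8 forms. That closes a ring of five atoms in the product, with the two methyl groups on the carbon next to C1 and the cyano group on the carbon next to C5. C7-C8 drops to a single bond, and C1-N3 drops from a triple to a double bond.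

The saddle point and the minima on both sides were optimised at B3LYP-D3(BJ)/def2-SVP, and every other level is a single point on those structures. Now you have two questions. How high is the barrier at the level of the geometries? And what do the other two levels give for this same saddle point?

You need a convention before any energy is named: what follows is electronic energy at B3LYP-D3(BJ)/def2-SVP in the gas phase wherever nothing else is named, with each barrier counted from the separated molecules. For the climb to the saddle point, keeping the structures of the saddle point and of the minima on both sides as B3LYP-D3(BJ)/def2-SVP gave them, the barrier in electronic energy above the separated molecules in the gas phase is 3.1 kcal/mol at B3LYP-D3(BJ)/def2-SVP, 3.2 kcal/mol at PBE0-D3(BJ)/def2-TZVP and 5.6 kcal/mol at ωB97X-D/6-311+G(d,p).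

What about the energy of the whole step? At the level of the geometries the calculation finds a -63.4 kcal/mol reaction energy in electronic energy between the separate, relaxed molecules of the two sides at B3LYP-D3(BJ)/def2-SVP in the gas phase. Next comes a -70.5 kcal/mol reaction energy in electronic energy between the separate, relaxed molecules of the two sides at PBE0-D3(BJ)/def2-TZVP//B3LYP-D3(BJ)/def2-SVP in the gas phase. The third level yields a -71.5 kcal/mol reaction energy in electronic energy between the separate, relaxed molecules of the two sides at ωB97X-D/6-311+G(d,p)//B3LYP-D3(BJ)/def2-SVP in the gas phase.

Now go back to the barrier and take the shifts, in the same order of levels. Set against B3LYP-D3(BJ)/def2-SVP, PBE0-D3(BJ)/def2-TZVP//B3LYP-D3(BJ)/def2-SVP moves the barrier, counted from the separated molecules, by 0.1 kcal/mol, which counts as about the same, both in electronic energy in the gas phase. Set against B3LYP-D3(BJ)/def2-SVP, ωB97X-D/6-311+G(d,p)//B3LYP-D3(BJ)/def2-SVP raises the barrier, counted from the separated molecules, by 2.5 kcal/mol, both in electronic energy in the gas phase.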